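Notes on one substitution step. What the forecaster had: the structures, the bonds that change, the level, the medium and the question asked. What it lacked: every number of the calculation. The reaction in front of it: `c1(CC(F)F)[c:4](c(n(n1)C)C(=O)NCc1ccc(cc1)C(C)(C)C)[Cl:7].C[S-:9]>>c1(C(C)(C)C)ccc(CNC(=O)c2n(C)nc(CC(F)F)[c:4]2[S:9]C)cc1.[Cl-:7]`.

The drawing shows an attack of an anionic nucleophile on an aromatic carbon that carries a halogen.

C4 bears Cl7 in the substrate and S9 in the product, so C4-S9 forms and C4-Cl7 breaks. The substrate also has a carboxamide on one ring neighbour of C4 and a difluoroethyl group on the other.

The forecaster judged C4 the poorest possible site for this attack. It reasoned that C4 was the electron-rich carbon of the ring. The forecaster thought negative charge pushed into the ring could find no pyridine-like nitrogen to rest on. The forecaster expected the only real help from the neighbouring carbonyl, with a mild pull from the difluoroethyl group. The forecaster assumed the thiolate would sit bound to the amide hydrogen at the start. The forecaster reasoned that part of this binding would have to be given up for the attack, and that this would add to the barrier. It also judged the thiolate a soft and only moderately strong nucleophile. The forecaster concluded that all of this should push the barrier up.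

For the geometry, the forecaster reasoned that the ring would need chlorine to depart substantially for charge to be relieved, so C4-Cl7 should be clearly stretched at the saddle point. C4-S9 should be fairly advanced there but longer than a finished bond.

Now the calculation. The origin of both energies and geometries is a neural network potential named OrbMol v2. The scale is gas-phase electronic energy, from the complex of both partners, unless noted.

The step costs a 27.8 kcal/mol barrier. The blind forecast of 32.0 kcal/mol for the barrier came out 4.2 kcal/mol too high. The whole step comes with a reaction energy of -35.4 kcal/mol from the first minimum to the last, the products lying together as one complex. The path began from a single initial conformer.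

How far have the two bonds come? GFN2-xTB gave both the charges and the Wiberg bond orders. The saddle point shows C4-S9 with a bond order of 0.46 in the transition state beside C4-Cl7 with a bond order of 0.79.

Next, the lengths. The sulfur side has a C4-S9 distance of 1.75 Å at the end of the path and C4-S9 at 2.25 Å in the transition structure. The forecast of 2.15 Å for C4-S9 was 0.10 Å too short. The chlorine side has a C4-Cl7 distance of 1.71 Å at the reactant end and C4-Cl7 at 1.90 Å in the transition structure. The forecast of 2.25 Å for C4-Cl7 proved 0.35 Å too long. The potential approximates ωB97M-V with def2-TZVPD. A correction fitted to DFT on similar steps lowered the energy of the saddle point by three tenths of a kcal/mol.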